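`C/[N:1]=[CH:9]/[C:4](F)=[CH:8]\[O:2][SiH:7](C)C`

The silicon atom Si7 in `C/[N:1]=[CH:9]/[C:4](F)=[CH:8]\[O:2][SiH:7](C)C>>C[N:1](/[CH:9]=[C:4](/F)[CH:8]=[O:2])[SiH:7](C)C` bears one hydrogen and two methyl groups and is bonded to O2 of the reactant. The step drawn here, read from left to right, is a 1,5-shift of a silyl group from oxygen to nitrogen. N1, C9, C4, C8 and O2 form an open chain of five atoms, with a double bond between N1 and C9 and another between C4 and C8. N1 carries a methyl group in addition to its double bond to C9. C9 and C8 each carry one hydrogen, and C4, at the centre of the chain, carries a fluorine atom. In the step the O2-Si7 bond breaks and the N1-Si7 bond forms, which places silicon on the nitrogen end of the chain. C8-O2 rises to a double bond, as does C9-C4, while N1-C9 and C4-C8 each drop to a single bond. The product has a new aldehyde group at C8 and a new double bond C9-C4, and N1 now bears three single bonds, to the methyl group, to silicon and to C9. On geometries from B3LYP-D3(BJ)/def2-SVP throughout: electronic energies in the gas phase, with barriers from the reactant at its lowest located minimum. At B3LYP/def2-SVP this step's barrier is 7.5 kcal/mol, at B3LYP-D3(BJ)/def2-SVP 6.1 kcal/mol: a move by -1.4 kcal/mol. Its class, 64 steps computed alike, has a median of -1.5 kcal/mol for that change, with eight of ten from -4.2 kcal/mol to -0.7 kcal/mol: this step lies inside that span. The class's median move, -1.5 kcal/mol, is smaller than the allowance, so it is the allowance that counts; for a next step of this class computed alike, add the class's median to its barrier at B3LYP/def2-SVP and allow 2.7 kcal/mol either way for the barrier at B3LYP-D3(BJ)/def2-SVP: it held in eight of ten or more of these steps. Left as it stands, this step's 7.5 kcal/mol at B3LYP/def2-SVP lies 1.4 kcal/mol from its barrier at B3LYP-D3(BJ)/def2-SVP; adding the median gives 6.0 kcal/mol and leaves 0.1 kcal/mol: within the allowance. This step is itself among the 64 steps counted.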